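The question is how high the barrier of `Brc1ccc([C:9]([CH:2]=[C:4]=[O:7])=[O:1])cc1.[CH2:5]=[O:3]>>Brc1ccc([C:9]2=[CH:2][C:4](=[O:7])[O:3][CH2:5][O:1]2)cc1` stands, how long its two forming bonds are at the transition state, and where that transition state lies on the path.

The forecaster reasoned that the ketene carbon C4 should be strongly electrophilic and that the formaldehyde oxygen O3 should be a modest but available nucleophile. As drawn, from left to right, this step is a [4+2] cycloaddition of an alpha-oxoketene with a carbonyl compound to a 1,3-dioxin-4-one. Partner A is `[O:7]=[C:4]=[CH:2][C:9](=[O:1])c1ccc(Br)cc1`, which bears O1, C2, C4, O7 and C9, and partner B is `[CH2:5]=[O:3]`, which bears O3 and C5.

The structures can be read directly. The bromophenyl ring stands on C9, and C9 is also bonded to O1 and C2. C4 is joined to C2 and carries O7. The product holds a six-membered ring. Two bonds form, O1-C5 and C4-O3. C9-C2 rises to a double bond. O1-C9 drops to a single bond, C2-C4 drops to a single bond and C5-O3 drops to a single bond.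

From the two reactive centres the forecaster expected C4-O3 to be far advanced at the saddle point. The forecaster reasoned that the bromophenyl ketone should lower the nucleophilicity of O1 and sharpen the electrophilicity of C4 through the conjugated system. That should tilt the process further toward a pathway with C4-O3 forming first. O1-C5 would lag well behind and would stay long at the saddle point. The forecaster judged formaldehyde small and the ketene unusually reactive, and it reasoned that both features should ease the barrier. It guessed a figure for the barrier and a length for each of the two forming bonds. The transition state was expected to be central overall in spite of that unequal pair of bonds.

Now the calculation, starting with the energy of the climb. For the energies, what follows is electronic energy with zero-point energy at ωB97M-V/def2-TZVP on geometries from B3LYP-D3(BJ)/def2-SVP in the gas phase wherever nothing else is named, with each barrier counted from the separated molecules. The climb to the transition state comes out as a barrier of 5.2 kcal/mol in electronic energy with zero-point energy above the separated molecules at ωB97M-V/def2-TZVP//B3LYP-D3(BJ)/def2-SVP in the gas phase. The blind forecast of 13.0 kcal/mol for the barrier in electronic energy with zero-point energy above the separated molecules at ωB97M-V/def2-TZVP//B3LYP-D3(BJ)/def2-SVP in the gas phase was 7.8 kcal/mol too high. The step as a whole has a reaction energy in electronic energy with zero-point energy between the separate, relaxed molecules of the two sides at ωB97M-V/def2-TZVP//B3LYP-D3(BJ)/def2-SVP in the gas phase that comes to -28.4 kcal/mol.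

The geometry comes next. The optimised structure of the transition state has O1-C5 at 2.20 Å at the transition state, and the path ends on O1-C5 at 1.42 Å at the product end of the path. The blind forecast of 2.25 Å for O1-C5 at the transition state was 0.05 Å too long, which counts as a hit. The same structure has C4-O3 at 2.17 Å, and the path ends on C4-O3 at 1.38 Å at the product end of the path. The blind forecast of 1.85 Å for C4-O3 at the transition state was 0.32 Å too short. Side by side, O1-C5 at the transition state, 2.20 Å, and C4-O3, 2.17 Å, are about the same.

What does reaching this geometry cost each partner? The electronic distortion energy of partner B at B3LYP-D3(BJ)/def2-SVP in the gas phase, 1.0 kcal/mol, is smaller than that of partner A, 9.8 kcal/mol. Set against that cost stands an electronic interaction energy of -13.0 kcal/mol between the two distorted partners at the transition state at B3LYP-D3(BJ)/def2-SVP in the gas phase. Among the frontier orbitals, the gap from the HOMO of partner B to the LUMO of partner A at B3LYP-D3(BJ)/def2-SVP, 5.3 eV, is smaller than the gap from the HOMO of partner A to the LUMO of partner B at B3LYP-D3(BJ)/def2-SVP, 5.8 eV.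

For the electronic structure, by bond order is meant the Wiberg bond order in the IAO basis, by charge the IAO charge, at B3LYP-D3(BJ)/def2-SVP. The transition state carries a net charge of -0.01 e on partner A at the transition state and a net charge of 0.01 e on partner B at the transition state. The atom O1 shows -0.47 e on O1 at the reactant end of the path and then -0.44 e on O1 at the transition state. The atom C4 shows 0.52 e on C4 at the reactant end of the path and then 0.49 e on C4 at the transition state. The atom C5 shows 0.16 e on C5 at the reactant end of the path and then 0.17 e on C5 at the transition state. The atom O3 shows -0.37 e on O3 at the reactant end of the path and then -0.39 e on O3 at the transition state.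

The bonds themselves complete the account. The framework of partner A has C9-C2 with a bond order of 1.16, O1-C9 with a bond order of 1.63 and C2-C4 with a bond order of 1.49. Its ketene end has O7-C4 with a bond order of 2.08, and partner B has C5-O3 with a bond order of 1.78. For the new bonds, the bond order of O1-C5 at the transition state, 0.16, and that of C4-O3, 0.16, are about the same, and the pair has a synchronicity of 0.96 at the transition state. O1-C5 stands at 15% of its change in bond order at the transition state, and C4-O3 stands at 16% of its change in bond order. The two bonds are thus more nearly in step than in the forecast, which had O1-C5 lagging well behind C4-O3. On average the two forming bonds stand at 15% of their change in bond order. As for the position on the path, the blind forecast that the transition state would be central does not hold: the transition state is early.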